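`COC(=O)[N-:9]/[N+:7](C)=[N:8]/C.COC[C:5]#[CH:4]>>COC[C:5]1=[CH:4][N:8](C)[N:7](C)[N:9]1C(=O)OC`

`C/[N:8]=[N+:7](\C)[N-:9]C(=O)C(F)(F)F.COC[C:5]#[CH:4]>>COC[C:5]1=[CH:4][N:8](C)[N:7](C)[N:9]1C(=O)C(F)(F)F`

Each of the two reactions drawn here, read from left to right, is a 1,3-dipolar cycloaddition of an azimine to an alkyne.

The single change between the two structures is the group on N9: the methoxycarbonyl member has a methoxycarbonyl group there, the trifluoroacetyl member a trifluoroacetyl group. Each group is joined to N9 through its carbonyl carbon, and that carbon bears a methoxy group in the first member and a trifluoromethyl group in the second. Everything else in the two drawings is alike. The azimine is a chain of three nitrogens, N8, N7 and N9. N8 carries a methyl group and is drawn double-bonded to N7, which also carries a methyl group and has the formal positive charge; N9 has the formal negative charge. The alkyne partner is the same molecule in both reactions: C4 is its terminal carbon, with one hydrogen, and C5 bears a methylene joined to a methoxy group. Two bonds form, N8-C4 and N9-C5. N8-N7 drops to a single bond, and the C4-C5 triple bond becomes a double bond. The changed group stands directly on N9, an atom that takes one of the two new bonds. Each product is a five-membered ring of three nitrogens and two carbons, with methyl groups on N8 and N7, the methoxymethyl side chain on C5 and the changed group on N9.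

Which barrier is the lower is said only for gaps over 1.0 kcal/mol; all barriers here are electronic energies from one level, B3LYP-D3(BJ)/def2-SVP; one set of geometries, from the gas phase, serves both media; a barrier means, for both members, the height above the separated molecules.

The barriers in the gas phase are 3.3 kcal/mol for the methoxycarbonyl member and 3.5 kcal/mol for the trifluoroacetyl member; with 0.2 kcal/mol between the two, the barriers are too close to call.

The methoxycarbonyl member's barrier stands at 5.4 kcal/mol and the trifluoroacetyl member's at 6.7 kcal/mol in a conductor-like polarizable continuum model of toluene: the two lie 1.3 kcal/mol apart, and the methoxycarbonyl member has the lower barrier.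

The methoxycarbonyl member's barrier moves by +2.1 kcal/mol from the gas phase to the conductor-like model of toluene, the trifluoroacetyl member's by +3.2 kcal/mol; with its sign, as the trifluoroacetyl member's barrier less the methoxycarbonyl member's, the gap reads +0.2 kcal/mol and then +1.3 kcal/mol: a move of 1.1 kcal/mol.

With 532 pairs of 359 reactions of this class counted, the sizes of the moves have these medians: 2.0 kcal/mol for a barrier, 0.6 kcal/mol for a gap; for eight of ten gaps the move is 1.2 kcal/mol or less; the order that is called in the gas phase, in 355 pairs, stands in the conductor-like model of toluene in 325, is turned round in 2 and is too close to call in 28; this pair is one of those counted.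

With a further pair of the class in view, the gap in the conductor-like model of toluene is estimated as the gap in the gas phase, plus or minus 1.2 kcal/mol in eight cases of ten; a barrier by itself moves by 2.0 kcal/mol in the median, at least twice as far as a gap (0.6 kcal/mol); these numbers are on the change of medium alone, not on how true the continuum model is.

Here the gap moves by 1.1 kcal/mol and so lies within the 1.2 kcal/mol that eight of ten keep; in the gas phase the two are too close to call; in the conductor-like model of toluene the methoxycarbonyl member has the lower barrier.

How often such an estimate holds was counted on some computed cases of the class; for further cases it may hold less often.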